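Look at what sits on the reacting atoms before anything else. The starting compound `CC1(C)[CH:9]=[CH:2][C:6](C)=[CH:4]1` is a five-membered carbon ring. One ring carbon carries two methyl groups, and its two ring neighbours are C9 and C4, each bearing one hydrogen. C9 is doubly bonded to C2, which also bears a hydrogen. C2 is singly bonded to C6, the carbon with the third methyl group, and C6 is doubly bonded to C4.

What does the product `CC1(C)[CH:9]2[CH:2]=[C:6](C)[CH:4]12` ask of this skeleton? The bond C4-C9 forms. C4 and C9 are both joined to the dimethyl carbon, so a three-membered ring closes there, and C9, C2, C6 and C4 now make up a four-membered ring that shares the new bond. C9-C2 drops to a single bond, C6-C4 drops to a single bond, and C6-C2 rises to a double bond.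

You now have the step as drawn. The stationary points of the path were optimised at B3LYP-D3(BJ)/def2-SVP, and every other level is a single point on those structures. How high is the climb to the saddle point? How does the number read at each of the levels used? First the convention: energies are given in electronic energy at B3LYP-D3(BJ)/def2-SVP in the gas phase, unless something else is named, and a barrier is counted from the minimum at the reactant end of the path.

With the saddle point located, the calculation finds an 88.9 kcal/mol barrier in electronic energy above the minimum at the reactant end of the path at B3LYP-D3(BJ)/def2-SVP in the gas phase. Take away the dispersion term in the name of the level and you get an 87.7 kcal/mol barrier in electronic energy above the minimum at the reactant end of the path at B3LYP/def2-SVP//B3LYP-D3(BJ)/def2-SVP in the gas phase. The third level, named with another functional and another basis set, yields an 85.0 kcal/mol barrier in electronic energy above the minimum at the reactant end of the path at M06-2X/def2-TZVP//B3LYP-D3(BJ)/def2-SVP in the gas phase.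

What about the energy between the two minima? At the geometry's own level the step has a 43.0 kcal/mol reaction energy in electronic energy between the minima at the two ends of the path at B3LYP-D3(BJ)/def2-SVP in the gas phase. Next in the list comes a 42.0 kcal/mol reaction energy in electronic energy between the minima at the two ends of the path at B3LYP/def2-SVP//B3LYP-D3(BJ)/def2-SVP in the gas phase. The third entry is a 39.5 kcal/mol reaction energy in electronic energy between the minima at the two ends of the path at M06-2X/def2-TZVP//B3LYP-D3(BJ)/def2-SVP in the gas phase.

Now the shifts of the barrier, in the same order of levels. Set against B3LYP-D3(BJ)/def2-SVP, B3LYP/def2-SVP//B3LYP-D3(BJ)/def2-SVP lowers the barrier, counted from the minimum at the reactant end of the path, by 1.2 kcal/mol, both in electronic energy in the gas phase. Set against B3LYP-D3(BJ)/def2-SVP, M06-2X/def2-TZVP//B3LYP-D3(BJ)/def2-SVP lowers the barrier, counted from the minimum at the reactant end of the path, by 3.9 kcal/mol, both in electronic energy in the gas phase.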